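Let's begin with the bonds, so here is the step as drawn: `C[C:1](C)=[S+:2][O-:8].C[C:9]#[C:6]C1CCC1>>C[C:1]1(C)[S:2][O:8][C:9](C)=[C:6]1C1CCC1`. You have to make two bonds, C1-C6 and O8-C9, and no bond breaks outright. C1-S2 is drawn double on the left and drops to a single bond on the right, while C6-C9 goes from a triple bond to a double bond. The step drawn here, read from left to right, is a 1,3-dipolar cycloaddition of a sulfine (a thiocarbonyl oxide) to an alkyne. Partner A is `C[C:1](C)=[S+:2][O-:8]`, which bears C1, S2 and O8, and partner B is `C[C:9]#[C:6]C1CCC1`, which bears C6 and C9.

What sits on the reacting atoms? C1 carries two methyl groups, C9 carries one methyl group, and C6 carries a ring of four carbons. On the left, S2 has a formal positive charge and O8 a formal negative one; on the right, both are neutral, and C1, S2, O8, C9 and C6 make up a ring of five atoms.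

So what is open? How far have the new bonds come at the saddle point, what does it cost to get there, and where does the step end? Measure the two new bonds in the optimised structure and you find lengths of 2.25 Å for C1-C6 and 2.16 Å for O8-C9 at the transition state. Now compare the finished ring, with C1-C6 measuring 1.53 Å at the product end of the path and O8-C9 measuring 1.37 Å.

How far along is that in terms of bonding? Charges are IAO charges and bond orders are Wiberg bond orders in the IAO basis, at B3LYP-D3(BJ)/def2-SVP. The bond order of C1-C6 at the transition state, 0.33, and that of O8-C9, 0.29, are about the same. And the bonds already present? You find a C1-S2 bond order of 1.28 at the transition state, a C6-C9 bond order of 2.39 and an S2-O8 bond order of 1.13. The two forming bonds have made 31% of their change in bond order on average, and the saddle point is early. The path runs in one stage.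

Now, how high is the climb? Barriers are counted from the separated molecules; unless something else is named they are given in free energy (harmonic, 1 atm), in the gas phase, at ωB97X-D/def2-SVP//B3LYP-D3(BJ)/def2-SVP. For this step the calculation gives a barrier of 36.0 kcal/mol in free energy (harmonic, 1 atm) above the separated molecules at ωB97X-D/def2-SVP//B3LYP-D3(BJ)/def2-SVP in the gas phase.

What does it cost to bend each partner into shape? The electronic distortion energy of partner B at B3LYP-D3(BJ)/def2-SVP in the gas phase, 13.0 kcal/mol, is smaller than that of partner A, 15.8 kcal/mol. And once the partners meet? The 15.8 kcal/mol of electronic energy to distort partner A, the 13.0 kcal/mol of electronic energy to distort partner B and the electronic interaction energy of -13.9 kcal/mol between them add up to the barrier of 14.9 kcal/mol in electronic energy above the separated molecules at B3LYP-D3(BJ)/def2-SVP in the gas phase.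

Finally, where does the step end? It closes with a -39.2 kcal/mol reaction energy in free energy (harmonic, 1 atm) between the separate, relaxed molecules of the two sides at ωB97X-D/def2-SVP//B3LYP-D3(BJ)/def2-SVP in the gas phase. A basis as small as def2-SVP describes oxidised sulfur poorly. For steps of this kind the more reliable ωB97M-V/def2-TZVP puts the reaction energy about 16 kcal/mol higher than ωB97X-D/def2-SVP does, which would make it about -23 kcal/mol in free energy for this step. For steps of this kind ωB97M-V/def2-TZVP puts the barrier about 5 kcal/mol higher than ωB97X-D/def2-SVP does.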